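I start with the drawings. The enamine `C/[CH:2]=[CH:5]\N` is the same in both reactions. C2 bears the methyl group, C5 bears the amino group. The partner changes. In the hydroxy member it is `O[C:4](O)=[O:1]`, in the hydrogen member `O[CH:4]=[O:1]`. The varied group sits directly on C4, an atom that takes on a new bond. Two bonds must be made: C2-C4 forms and C5-O1 forms, and a ring of four atoms closes to give `CC1C(N)OC1(O)O` or `C[C@@H]1[C@H](N)O[C@@H]1O`.

What would one guess from this alone? The forecaster reasoned that a second hydroxy group would feed electron density into the carbonyl carbon and leave it less open to attack. It also expected that more delocalization would have to be given up when C4 turns tetrahedral. The forecaster thought that the extra group would get in the way of the methyl-bearing carbon, and that a less favourable product would be felt in the climb. All of this should point to an easier reaction for the hydrogen member, and the forecaster guessed a size for the gap as well.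

Now I need energies, and a convention for them: barriers are counted from the complex of the two partners; unless something else is named they are given in electronic energy, in the gas phase, at ωB97M-V/def2-TZVP//B3LYP-D3(BJ)/def2-SVP. On the order of the two members, the blind forecast that the hydrogen member would have the lower barrier holds: the barrier in electronic energy above the complex of the two partners at ωB97M-V/def2-TZVP//B3LYP-D3(BJ)/def2-SVP in the gas phase for the hydroxy member, 46.1 kcal/mol, is higher than that for the hydrogen member, 39.7 kcal/mol. The calculation gives the difference directly: the barrier in electronic energy above the complex of the two partners at ωB97M-V/def2-TZVP//B3LYP-D3(BJ)/def2-SVP in the gas phase of the hydroxy member lies 6.4 kcal/mol above that of the hydrogen member. On its size, the blind forecast of 5.0 kcal/mol for the gap by which the hydrogen member would lie below the other, both barriers taken in electronic energy above the complex of the two partners at ωB97M-V/def2-TZVP//B3LYP-D3(BJ)/def2-SVP in the gas phase, came out 1.4 kcal/mol too small, which counts as a hit.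

Next I look at each transition state. A word on terms: the bond orders are of Wiberg's kind, in the IAO basis, at B3LYP-D3(BJ)/def2-SVP. The group stands on C4. I ask about C2-C4 at once. The calculation finds that the share of its change in bond order that C2-C4 has made at the transition state of the hydrogen member, 72%, and that at the transition state of the hydroxy member, 77%, are about the same. In length, C2-C4 at the transition state of the hydroxy member, 1.66 Å, is shorter than that bond at the transition state of the hydrogen member, 1.72 Å. Then the other new bond, on the far side of the ring. For C5-O1 the calculation finds that the share of its change in bond order that C5-O1 has made at the transition state of the hydroxy member, 13%, is smaller than that at the transition state of the hydrogen member, 21%. Within each member I check the two bonds against each other. For one, at the transition state of the hydroxy member, C2-C4 is further along than C5-O1. For the other, at the transition state of the hydrogen member, C5-O1 is less advanced than C2-C4. As for the place on the path, the transition state is central in both members. Where does each step end? The calculation says that the reaction energy in electronic energy between the minima at the two ends of the path at ωB97M-V/def2-TZVP//B3LYP-D3(BJ)/def2-SVP in the gas phase for the hydrogen member, 5.7 kcal/mol, is lower than that for the hydroxy member, 17.9 kcal/mol.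

And the C5-O1 distance at the transition state, set beside the barrier?

In this pair the lower barrier in electronic energy above the complex of the two partners at ωB97M-V/def2-TZVP//B3LYP-D3(BJ)/def2-SVP in the gas phase goes with the shorter C5-O1 distance at the transition state.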